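In `COC(=O)C[N+:2](=[CH2:7])[O-:5].CCOC[C:3]#[CH:9]>>CCOC[C:3]1=[CH:9][O:5][N:2](CC(=O)OC)[CH2:7]1`, C7 is a methylene end doubly bonded to N2, which also carries O5 and a methylene linked to the ester group; C3 carries a methylene linked to the ethoxy group, and C9 is the terminal alkyne carbon. N2 bears the formal positive charge and O5 the formal negative one. As drawn, from left to right, this step is a 1,3-dipolar cycloaddition of a nitrone to an alkyne. C7-C3 and O5-C9 are the two bonds that form. C3-C9 drops to a double bond and C7-N2 drops to a single bond. The product holds a ring of five atoms.

The forecaster assumed that the unsubstituted C7 would offer large orbital coefficients. The forecaster judged that the ester group would only mildly lower the nitrone frontier orbitals. The forecaster reasoned that pairing C7 with C3 and O5 with C9 would run against the electronic preference of terminal alkynes. It reasoned that this should add a penalty to the barrier, and that the small nitrone and the weakly donating substituent should keep the penalty small. The forecaster argued that turning a triple bond and a nitrone into two new sigma bonds and a ring double bond should release a great deal of energy. It thought that the lost delocalization of the nitrone and the cost of closing the ring would temper that release.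

Unless something else is named, an energy here is an electronic energy at ωB97M-V/def2-TZVP on geometries from B3LYP-D3(BJ)/def2-SVP in the gas phase and a barrier is counted from the separated molecules. The calculation assigns the saddle point a barrier that comes to 10.0 kcal/mol in electronic energy above the separated molecules at ωB97M-V/def2-TZVP//B3LYP-D3(BJ)/def2-SVP in the gas phase. The blind forecast of 16.5 kcal/mol for the barrier in electronic energy above the separated molecules at ωB97M-V/def2-TZVP//B3LYP-D3(BJ)/def2-SVP in the gas phase was 6.5 kcal/mol too high.

With zero-point energy included, the saddle point shows a barrier that comes to 11.8 kcal/mol in electronic energy with zero-point energy above the separated molecules at ωB97M-V/def2-TZVP//B3LYP-D3(BJ)/def2-SVP in the gas phase. Enthalpy brings a barrier that comes to 11.0 kcal/mol in enthalpy above the separated molecules at ωB97M-V/def2-TZVP//B3LYP-D3(BJ)/def2-SVP in the gas phase. Passing to free energy, the saddle point shows a barrier that comes to 26.2 kcal/mol in free energy (harmonic, 1 atm) above the separated molecules at ωB97M-V/def2-TZVP//B3LYP-D3(BJ)/def2-SVP in the gas phase. The treatment of the low modes then yields a barrier that comes to 26.4 kcal/mol in free energy (low modes after Grimme, 1 atm) above the separated molecules at ωB97M-V/def2-TZVP//B3LYP-D3(BJ)/def2-SVP in the gas phase.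

The standard state of a free energy for dissolved species is unit molar concentration of each species, a reference chosen in place of unit pressure. On this standard state the harmonic treatment yields a barrier that comes to 24.3 kcal/mol in free energy (harmonic, 1 M) above the separated molecules at ωB97M-V/def2-TZVP//B3LYP-D3(BJ)/def2-SVP in the gas phase. The treatment of the low modes there gives a barrier that comes to 24.5 kcal/mol in free energy (low modes after Grimme, 1 M) above the separated molecules at ωB97M-V/def2-TZVP//B3LYP-D3(BJ)/def2-SVP in the gas phase.

The path ends with a reaction energy of -46.4 kcal/mol in electronic energy between the minima at the two ends of the path at ωB97M-V/def2-TZVP//B3LYP-D3(BJ)/def2-SVP in the gas phase. The geometry method has a reaction energy of -45.4 kcal/mol in electronic energy between the minima at the two ends of the path at B3LYP-D3(BJ)/def2-SVP in the gas phase. The separated molecules show a reaction energy of -53.1 kcal/mol in electronic energy between the separate, relaxed molecules of the two sides at ωB97M-V/def2-TZVP//B3LYP-D3(BJ)/def2-SVP in the gas phase. The blind forecast of -42.0 kcal/mol for the reaction energy in electronic energy between the separate, relaxed molecules of the two sides at ωB97M-V/def2-TZVP//B3LYP-D3(BJ)/def2-SVP in the gas phase was 11.1 kcal/mol too high.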